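`C/[CH:3]=[CH:9]/[CH2:7][O:8]/[CH:4]=[CH:6]\C#N`

Let us start at the board with the bonds. C6-C3 forms, and O8-C7 breaks. Around them the drawn structures reshuffle: C4-O8 rises to a double bond, C7-C9 rises to a double bond, C6-C4 drops to a single bond, and C9-C3 drops to a single bond.

We write the reactant as `C/[CH:3]=[CH:9]/[CH2:7][O:8]/[CH:4]=[CH:6]\C#N`. An allyl part, C3, C9 and C7, hangs on O8, and on the other side of O8 stands the vinyl part, C4 and C6, with the cyano group on C6. The product is `C[C@H:3]([CH:9]=[CH2:7])[C@H:6](C#N)[CH:4]=[O:8]`. There C3 carries its methyl group and the new vinyl group, C6 keeps the cyano group, and C4 with O8 is now an aldehyde. Both C3 and C6 are stereocentres in the product.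

At the saddle point the reacting atoms form a ring of six atoms, and its shape is a boat.

Now we need an energy, and we settle the convention beforehand: the level is B3LYP-D3(BJ)/def2-SVP in the gas phase and the energies are given in electronic energy, unless something else is named; a barrier is counted from the reactant at its lowest located minimum. The saddle point and the minima on both sides are optimised at that level, and the two other levels are single points on those structures. What do we ask, then? How high is the climb from the reactant at each of the three levels? And how does the product side lie against the reactant side?

We take the barriers as one line across the board: the barrier in electronic energy above the reactant at its lowest located minimum in the gas phase, always with the saddle point and the minima on both sides as optimised at B3LYP-D3(BJ)/def2-SVP, comes to 29.6 kcal/mol at B3LYP-D3(BJ)/def2-SVP, 31.2 kcal/mol at B3LYP/6-31G(d) and 28.6 kcal/mol at B3LYP-D3(BJ)/6-31G(d).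

Next we turn to the reaction energies. At the level of the geometries the calculation yields a -7.2 kcal/mol reaction energy in electronic energy between the separate, relaxed molecules of the two sides at B3LYP-D3(BJ)/def2-SVP in the gas phase. The first of the two single points has a -6.2 kcal/mol reaction energy in electronic energy between the separate, relaxed molecules of the two sides at B3LYP/6-31G(d)//B3LYP-D3(BJ)/def2-SVP in the gas phase. From the second single point we get a -7.4 kcal/mol reaction energy in electronic energy between the separate, relaxed molecules of the two sides at B3LYP-D3(BJ)/6-31G(d)//B3LYP-D3(BJ)/def2-SVP in the gas phase.

Now we come to the shifts in the barrier, in the same order of levels. For this saddle point, set against B3LYP-D3(BJ)/def2-SVP, B3LYP/6-31G(d)//B3LYP-D3(BJ)/def2-SVP raises the barrier, counted from the reactant at its lowest located minimum, by 1.6 kcal/mol, both in electronic energy in the gas phase. Then, set against B3LYP-D3(BJ)/def2-SVP, B3LYP-D3(BJ)/6-31G(d)//B3LYP-D3(BJ)/def2-SVP moves the barrier, counted from the reactant at its lowest located minimum, by 1.0 kcal/mol, which counts as about the same, both in electronic energy in the gas phase.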